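`CCC(=O)[C:4](=[CH2:9])[CH2:8][O:7][S@@:2](C)=O`

Five atoms make up the ring in which the bonds change: S2, O7, C8, C4 and C9. The reaction as drawn is `CCC(=O)[C:4](=[CH2:9])[CH2:8][O:7][S@@:2](C)=O>>CCC(=O)[C:4]([CH2:9][S@:2](C)(=O)=[O:7])=[CH2:8]`. The step drawn here, read from left to right, is a [2,3] rearrangement of an allyl sulfinate to an allyl sulfone.

Start at the sulfur. S2 carries a methyl group and a doubly bonded oxygen, and it is tied through O7 to the methylene carbon C8. C8 stands on C4, and C4 carries the methylene end C9 through its double bond. The carbonyl of the ethyl ketone also sits on C4, right beside the reacting atoms. Reading across the arrow, the sulfur ends up on C9: C9-S2 is the new bond and C8-O7 breaks. The carbon-carbon double bond moves over, with C4-C8 rising to a double bond and C9-C4 dropping to a single bond. O7-S2 rises to a double bond, which leaves the sulfur with two doubly bonded oxygens.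

As a synthetic chemist, I want to know three things. Does the oxygen let go of C8 while the sulfur is still reaching for C9, or do the two bonds change in step? Where does the saddle point lie between the two ends? And how high is it?

By bond order is meant the Wiberg bond order in the IAO basis, by charge the IAO charge, at B3LYP-D3(BJ)/def2-SVP. The optimised saddle point, which has a single imaginary frequency of 339i cm-1, shows 2.45 Å for C9-S2 and 2.03 Å for C8-O7 at the transition state. The ends of the path have C8-O7 measuring 1.44 Å at the reactant end of the path and C9-S2 measuring 1.83 Å at the product end of the path. C8-O7 has made 60% of its change in bond order at the transition state, while C9-S2 has made 37% of its change in bond order. Along the path C8-O7 changes before C9-S2. On average the two forming and breaking bonds stand at 49% of their change in bond order at the transition state, and the transition state is central. Along the path the bonds change in one stage.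

With the carbon-oxygen bond stretched like this, does charge collect on the oxygen, and what happens at the sulfur? The starting sulfinate has O7 with a charge of -0.57 e at the reactant end of the path and S2 with a charge of 1.24 e. The saddle point has O7 with a charge of -0.76 e at the transition state and S2 with a charge of 1.47 e.

Now the height of the climb. Unless something else is named, an energy here is an electronic energy at ωB97M-V/def2-TZVP on geometries from B3LYP-D3(BJ)/def2-SVP in the gas phase, and a barrier is counted from the reactant at its lowest located minimum. The calculation gives a 33.4 kcal/mol barrier in electronic energy above the reactant at its lowest located minimum at ωB97M-V/def2-TZVP//B3LYP-D3(BJ)/def2-SVP in the gas phase. What does a continuum solvent do to that climb? Going from the gas phase to a conductor-like polarizable continuum model of acetonitrile at B3LYP-D3(BJ)/def2-SVP, in electronic energy, lowers the barrier, counted from the reactant at its lowest located minimum, by 4.2 kcal/mol. For the second solvent, going from the gas phase to a conductor-like polarizable continuum model of toluene at B3LYP-D3(BJ)/def2-SVP, in electronic energy, lowers the barrier, counted from the reactant at its lowest located minimum, by 2.2 kcal/mol.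

And where does the step end? The sulfone comes out with a -13.6 kcal/mol reaction energy in electronic energy between the reactant and the product, each at its lowest located minimum at ωB97M-V/def2-TZVP//B3LYP-D3(BJ)/def2-SVP in the gas phase.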